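At the reactant end of the path, the two partners stand as the left side of this scheme draws them: `Br[C:7]#[N+:5][O-:3].C[C:8](C)=[CH:6]c1c(F)c(F)c(F)c(F)c1F>>C[C:8]1(C)[O:3][N:5]=[C:7](Br)[C@H:6]1c1c(F)c(F)c(F)c(F)c1F`. One partner carries bromine on C7; C7 is triply bonded to N5, and N5 is singly bonded to O3, with a formal positive charge on N5 and a formal negative charge on O3. The other partner has a double bond between C6 and C8: C8 bears two methyl groups, and C6 bears one hydrogen and a pentafluorophenyl ring.

On the right side, C8, O3, N5, C7 and C6 make up a ring of five atoms, in that order around the ring, and neither N5 nor O3 carries a formal charge. N5 is doubly bonded to C7 and singly bonded to O3, and C8 is singly bonded to both O3 and C6. The bromine stays on C7, the fluorinated ring and the hydrogen stay on C6, and both methyl groups stay on C8. Two bonds form, C7-C6 and O3-C8. C6-C8 drops to a single bond, C7-N5 is drawn triple on one side and double on the other, and O3-N5 is drawn single on both sides.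

As drawn, from left to right, this step is a 1,3-dipolar cycloaddition of a nitrile oxide to an alkene.

The drawings give atoms and connections; they give no energies and no distances. For those, the discussion turns to one computed path and claims only what that path contains. Unless something else is named, barriers are counted from the complex of the two partners and given in electronic energy, in the gas phase, at B3LYP-D3(BJ)/def2-SVP. By bond order is meant the Wiberg bond order in the IAO basis.

The pairs to watch are C7 with C6 and O3 with C8, the atoms that the drawing joins. At 26% of the stretch of the path in which the bonds change, the electronic energy at B3LYP-D3(BJ)/def2-SVP in the gas phase is 13.2 kcal/mol above the complex of the two partners, with C7-C6 at 2.29 Å (bond order 0.23), O3-C8 at 2.40 Å (0.17).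

Where does the transition state lie? The transition state is reached at 27% of the stretch of the path in which the bonds change. How is that position to be graded? Early or late is judged here by the bond orders: on average the two forming bonds have come 23% of their way at the transition state (early under 40%, late over 60%), which makes it early; the place on the way, in per cent of the stretch, is a second measure.

How high is the barrier? The calculation gives a barrier that comes to 13.1 kcal/mol above the complex of the two partners, in electronic energy at B3LYP-D3(BJ)/def2-SVP in the gas phase. Beside that value stands a barrier that comes to 16.1 kcal/mol above the complex of the two partners, in electronic energy at ωB97M-V/def2-TZVP//B3LYP-D3(BJ)/def2-SVP in the gas phase. Along the path the bonds change in one stage.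

Where do C7 and C6, and O3 and C8, stand towards the close of the stretch? At 96% of the stretch of the path in which the bonds change, the electronic energy at B3LYP-D3(BJ)/def2-SVP in the gas phase is 30.7 kcal/mol below the complex of the two partners, with C7-C6 at 1.57 Å (bond order 0.95), O3-C8 at 1.65 Å (0.79). From the point at 96% of that stretch the energy has 10.9 kcal/mol yet to fall to the minimum at the product end of the path. The step comes with a reaction energy that comes to -41.6 kcal/mol between the minima at the two ends of the path, in electronic energy at B3LYP-D3(BJ)/def2-SVP in the gas phase. For steps of this kind the more reliable ωB97M-V/def2-TZVP puts the reaction energy about 10 kcal/mol lower than B3LYP-D3(BJ)/def2-SVP does, which would make it about -52 kcal/mol for this step.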